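`C[C@H:3]([C:9](CC#N)=[O:5])[Si:6](C)(C)C`

Bonds to make and break: Si6-O5 and Si6-C3, in `C[C@H:3]([C:9](CC#N)=[O:5])[Si:6](C)(C)C>>C/[CH:3]=[C:9](\CC#N)[O:5][Si:6](C)(C)C`. As drawn, from left to right, this step is a 1,3-shift of a silyl group from carbon to oxygen.

The reactant, `C[C@H:3]([C:9](=[O:5])CC#N)[Si:6](C)(C)C`, is a neutral ketone. Its carbonyl carbon, C9, has a double bond to O5 and single bonds to C3 and to a cyanomethyl group. C3 is a stereocentre as drawn, and it bears one hydrogen, one methyl group, C9 and the silicon Si6. Si6 carries three methyl groups, which makes it a trimethylsilyl group, and all three methyl groups remain on that silicon from left to right. In the reactant O5 is a terminal oxygen, bonded to C9 alone. The atoms C3, C9 and O5 form a chain, with the silicon attached at the C3 end.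

Four bonds change. Si6-O5 forms. Si6-C3 breaks. C3-C9 rises to a double bond. C9-O5 drops to a single bond. The cyanomethyl group has no bond on the list of changes: its methylene and its cyano group are the same on both sides of the arrow, and so is the methyl group on C3. One molecule goes in and one comes out, and the two are neutral isomers.

The product, `C/[CH:3]=[C:9](\CC#N)[O:5][Si:6](C)(C)C`, is a silyl enol ether. C3 now bears only its hydrogen and its methyl group besides C9, and its stereocentre is gone. O5 now links C9 to the trimethylsilyl group. As drawn, the methyl group on C3 and the cyanomethyl group on C9 lie on the same side of the new double bond.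

Geometries from B3LYP-D3(BJ)/def2-SVP; on them electronic energies in the gas phase, barriers from the reactant at its lowest located minimum. The barrier of this step: 33.5 kcal/mol at B3LYP/def2-SVP; 34.9 kcal/mol at B3LYP-D3(BJ)/def2-SVP; the move, +1.4 kcal/mol. The class's own record, 83 steps computed alike: a median move of +1.0 kcal/mol, eight of ten from +0.1 kcal/mol to +1.7 kcal/mol: this step lies inside that span. For a next step of this class computed alike: add the class's median to the barrier at B3LYP/def2-SVP and allow for 0.9 kcal/mol: in eight of ten or more of these steps the sum lay that near the barrier at B3LYP-D3(BJ)/def2-SVP. This step's own sum, 34.5 kcal/mol, misses its barrier at B3LYP-D3(BJ)/def2-SVP by 0.4 kcal/mol: within the allowance; without the median added the miss is 1.4 kcal/mol; this step is one of the 83 steps counted.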